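`CCOC(=O)[C:3]1=[C:4](OC)[C@@H:6]2CC[C@H:8]1[C:2]2=[O:7]`

The bonds to watch on the board are C6-C2 and C8-C2, the two links from the ketone carbon C2 to C6 and C8, and the drawing we work from is `CCOC(=O)[C:3]1=[C:4](OC)[C@@H:6]2CC[C@H:8]1[C:2]2=[O:7]>>CCOC(=O)[C:3]1=[CH:8]CC[CH:6]=[C:4]1OC.[C-:2]#[O+:7]`. Both of them break, C2-O7 rises to a triple bond, and C2 leaves with O7 as carbon monoxide, `[C-]#[O+]`. In the ring that stays, C4-C3 drops to a single bond, and C6-C4 and C3-C8 each rise to a double bond. The ester group stands on C3, the methoxy group on C4, and the product is the diene `CCOC(=O)C1=CCCC=C1OC`.

The step drawn here, read from left to right, is a cheletropic loss of carbon monoxide from a cyclic ketone to a diene.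

How high is the climb to the saddle point that joins these two ends? And once we have a figure, what happens to it when we change the kind of energy, and when we change the level while the geometries stay put?

Let us fix the convention here: energies are given in electronic energy at ωB97M-V/def2-TZVP//B3LYP-D3(BJ)/def2-SVP in the gas phase and a barrier is counted from the reactant at its lowest located minimum, unless something else is named. On that footing, the calculation finds a 39.9 kcal/mol barrier at ωB97M-V/def2-TZVP//B3LYP-D3(BJ)/def2-SVP in the gas phase, in electronic energy, above the reactant at its lowest located minimum.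

Now we walk through the kinds of energy, one at a time, on this same saddle point. With the zero-point energy counted, the step shows a 37.2 kcal/mol barrier at ωB97M-V/def2-TZVP//B3LYP-D3(BJ)/def2-SVP in the gas phase, in electronic energy with zero-point energy, above the reactant at its lowest located minimum. Enthalpy is the next column on the board, with a 37.7 kcal/mol barrier at ωB97M-V/def2-TZVP//B3LYP-D3(BJ)/def2-SVP in the gas phase, in enthalpy, above the reactant at its lowest located minimum. The free energy of activation is the difference in Gibbs free energy between the saddle point and the reactant, the quantity that enters the rate constant of the step. Its harmonic form gives a 36.3 kcal/mol barrier at ωB97M-V/def2-TZVP//B3LYP-D3(BJ)/def2-SVP in the gas phase, in free energy (harmonic, 1 atm), above the reactant at its lowest located minimum. Turning to the low modes, we write down a 36.6 kcal/mol barrier at ωB97M-V/def2-TZVP//B3LYP-D3(BJ)/def2-SVP in the gas phase, in free energy (low modes after Grimme, 1 atm), above the reactant at its lowest located minimum. Then comes the standard state, where the harmonic treatment carries a 36.3 kcal/mol barrier at ωB97M-V/def2-TZVP//B3LYP-D3(BJ)/def2-SVP in the gas phase, in free energy (harmonic, 1 M), above the reactant at its lowest located minimum. Beside it, the low-mode treatment carries a 36.6 kcal/mol barrier at ωB97M-V/def2-TZVP//B3LYP-D3(BJ)/def2-SVP in the gas phase, in free energy (low modes after Grimme, 1 M), above the reactant at its lowest located minimum.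

Now we hold the geometries still and change only the level. One set of structures, the saddle point and the minima on both sides as optimised at B3LYP-D3(BJ)/def2-SVP, gives a barrier in electronic energy above the reactant at its lowest located minimum in the gas phase of 38.2 kcal/mol at B3LYP-D3(BJ)/def2-SVP, 36.8 kcal/mol at B3LYP/6-31G(d), 36.4 kcal/mol at B3LYP-D3(BJ)/6-31G(d), 34.3 kcal/mol at B3LYP-D3(BJ)/def2-TZVP and 39.9 kcal/mol at ωB97M-V/def2-TZVP. Each of these can also be read against the level of the geometries themselves. Taking them in turn, with B3LYP-D3(BJ)/def2-SVP as the reference, B3LYP/6-31G(d)//B3LYP-D3(BJ)/def2-SVP gives a barrier, counted from the reactant at its lowest located minimum, that is 1.4 kcal/mol lower, in electronic energy in the gas phase. Next on the board, with B3LYP-D3(BJ)/def2-SVP as the reference, B3LYP-D3(BJ)/6-31G(d)//B3LYP-D3(BJ)/def2-SVP gives a barrier, counted from the reactant at its lowest located minimum, that is 1.8 kcal/mol lower, in electronic energy in the gas phase. Then, with B3LYP-D3(BJ)/def2-SVP as the reference, B3LYP-D3(BJ)/def2-TZVP//B3LYP-D3(BJ)/def2-SVP gives a barrier, counted from the reactant at its lowest located minimum, that is 3.9 kcal/mol lower, in electronic energy in the gas phase.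

Where does the step lead once C2 and O7 have gone? The step has an 8.3 kcal/mol reaction energy at B3LYP-D3(BJ)/def2-SVP in the gas phase, in electronic energy, between the minima at the two ends of the path. We also write down a 5.9 kcal/mol reaction energy at ωB97M-V/def2-TZVP//B3LYP-D3(BJ)/def2-SVP in the gas phase, in electronic energy, between the minima at the two ends of the path.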